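`C[N:6]1[C:3](=[O:5])[C:8](=O)[C:2](Cl)=[C:7]1c1ccc(Cl)cc1>>C/[N:6]=[C:7](\c1ccc(Cl)cc1)[C:2](Cl)=[C:8]=O.[C-:3]#[O+:5]`

`C[N:6]1[C:3](=[O:5])[C:8](=O)[C:2](Cl)=[C:7]1c1c(F)c(F)c(F)c(F)c1F>>C/[N:6]=[C:7](\c1c(F)c(F)c(F)c(F)c1F)[C:2](Cl)=[C:8]=O.[C-:3]#[O+:5]`

Read from left to right, both reactions drawn here are of one class: each is a loss of carbon monoxide from a pyrrole-2,3-dione to an imidoylketene.

One change between the two structures: the aryl ring on C7 carries a single chlorine at the para position in the 4-chlorophenyl member, and fluorine on all five free ring carbons in the pentafluorophenyl member. Everything else is shared, so the rest of these notes covers both.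

The reactant is a five-membered ring made of N6, C3, C8, C2 and C7. N6 bears a methyl group. C3 is a carbonyl carbon with O5 on it, and C8 is the carbonyl carbon next door. C2 bears a chlorine and is double-bonded to C7, and C7 links back to N6.

Two bonds break, N6-C3 and C3-C8, and as drawn no new bond forms. C3 and O5 leave as carbon monoxide, where C3-O5 is drawn as a triple bond. The ring is gone, and what stays is an open chain. In it, N6-C7 rises to a double bond, C8-C2 rises to a double bond and C2-C7 drops to a single bond. C8 keeps its oxygen.

The other product is the imidoylketene: methyl on N6, aryl on C7, chlorine on C2, and a ketene unit running through C2 and C8.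

Position of the changed group: it stands on C7, which keeps all three of its neighbours while its two ring bonds change order. C7 is bonded to N6, an atom that loses a bond, which puts the aryl group next to a reacting atom.

Two barriers that lie 1.0 kcal/mol or less apart count as too close to call; every barrier below is computed at B3LYP-D3(BJ)/def2-SVP in the gas phase; the geometries come from B3LYP-D3(BJ)/def2-SVP for both kinds of energy, the harmonic frequencies from the same level; the zero of both barriers is the reactant at its lowest located minimum; zero-point-corrected means that the zero-point energy of the harmonic vibrations is added to the electronic energy.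

The 4-chlorophenyl member comes to a barrier of 50.6 kcal/mol in electronic energy, the pentafluorophenyl member to one of 48.2 kcal/mol; the pentafluorophenyl member's is the lower by 2.4 kcal/mol.

For the 4-chlorophenyl member the barrier in the zero-point-corrected energy is 47.0 kcal/mol, for the pentafluorophenyl member it is 44.7 kcal/mol; the pentafluorophenyl member's is the lower by 2.3 kcal/mol.

With the change of the kind of energy the 4-chlorophenyl member's barrier moves by -3.6 kcal/mol and the pentafluorophenyl member's by -3.5 kcal/mol; the gap, the pentafluorophenyl member's barrier less the 4-chlorophenyl member's, goes from -2.4 kcal/mol to -2.3 kcal/mol: a move of 0.1 kcal/mol.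

For the 202 pairs counted in this class, which 139 reactions make up, a barrier's move has a median size of 3.4 kcal/mol, a gap's move one of 0.1 kcal/mol, and eight of ten gaps move by no more than 0.2 kcal/mol; 139 of the pairs have a gap that is called in electronic energy: in the zero-point-corrected energy the order is kept in 138 of these, turned round in none and too close to call in 1; the count holds this pair too.

Should a further pair of this class come up, the gap in electronic energy stands for the gap in the zero-point-corrected energy, give or take 0.2 kcal/mol in eight cases of ten; against a gap's 0.1 kcal/mol, a barrier's own median move is 3.4 kcal/mol: twice as much or more; none of these numbers says how accurate the harmonic treatment is.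

The gap of this pair moves by 0.1 kcal/mol, which lies within the 0.2 kcal/mol of eight in ten; the pentafluorophenyl member has the lower barrier in electronic energy and in the zero-point-corrected energy alike: the order holds.

How often such an estimate holds was counted on some computed cases of the class; for further cases it may hold less often.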